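What could the forecaster see, and what not? It saw the drawn reactant `C[C@H]1[C@@H:1]([C:3]#[N:7])[C@H:6]1[CH3:4]`, the drawn product `C[C@H]1[CH:1]=[C:3]=[N:7][CH2:4][CH2:6]1`, and the list of bonds that change. It saw no energy, no distance and no geometry of the saddle point.

The drawings alone say this much. The reactant is a three-membered ring that carries two methyl groups and a cyano group. C1 bears the cyano group, whose atoms are C3 and N7. C6 is the neighbouring ring carbon, and it bears the methyl carbon C4 with its hydrogen H4. In the product the three-membered ring is gone and a six-membered ring stands in its place. To get there, C6-C1 breaks and C4-H4 breaks, while C6-H4 forms and C4-N7 forms. The hydrogen moves from the methyl carbon to the ring carbon next to it, and the methyl carbon is joined to the nitrogen.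

How high should such a step lie? The forecaster reasoned that the cost would come from three demands made at once. It expected an unactivated methyl carbon-hydrogen bond to be stretched while a ring carbon-carbon bond is cleaved. It also expected that the linear cyano group would have to bend for its nitrogen to reach C4. The forecaster judged a hydrogen shift between saturated carbons to be intrinsically expensive, and it expected the coupling to the nitrogen attack to add further distortion. The forecaster concluded that the barrier should be very high.

What should the saddle point look like? The forecaster pictured the hydrogen roughly midway between C4 and C6, with C4-H4 stretched accordingly. It reasoned that C6-C1 would have to open substantially so that C6 could accept the hydrogen and C1 could flatten, and it therefore expected that bond to be long already. The forecaster inferred that a ring bond largely broken and a hydrogen in transit would give a late transition state.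

Now the calculation, one question at a time. The first thing to know is how long the breaking bond to hydrogen is. The optimised structures have C4-H4 measuring 1.10 Å at the reactant end of the path and C4-H4 measuring 1.45 Å at the transition state. On this distance, the forecast of 1.38 Å for C4-H4 came out 0.07 Å too short, which counts as a hit.

Where does the ring bond stand? The same structures show C6-C1 measuring 1.53 Å at the reactant end of the path and C6-C1 measuring 2.22 Å at the transition state. The forecast of 2.25 Å for C6-C1 came out 0.03 Å too long, which counts as a hit.

What of the two forming bonds? At the saddle point the calculation finds C6-H4 measuring 1.25 Å and C4-N7 measuring 2.63 Å.

Distances alone do not say how much of each bond is left, and for that a convention has to be fixed: charges are IAO charges and bond orders are Wiberg bond orders in the IAO basis, at B3LYP-D3(BJ)/def2-SVP. For the two breaking bonds, C4-H4 stands at 62% of its change in bond order at the transition state, and C6-C1 stands at 76% of its change in bond order. For the two forming bonds, C6-H4 stands at 58% of its change in bond order, whereas C4-N7 stands at 19% of its change in bond order. As to the sequence, along the path C6-C1 changes before C4-N7, and the path runs in two stages through a single transition state, with no minimum between them. Across all four bonds, on average the four forming and breaking bonds stand at 54% of their change in bond order at the transition state. Regarding the place of the saddle point, the blind forecast that the transition state would be late does not hold: the saddle point is central.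

There remains the height of the climb, and before any energy its terms must be named: barriers are counted from the minimum at the reactant end of the path; unless something else is named they are given in electronic energy, in the gas phase, at ωB97M-V/def2-TZVP//B3LYP-D3(BJ)/def2-SVP. The other end of the path is reached with a reaction energy in electronic energy between the minima at the two ends of the path at ωB97M-V/def2-TZVP//B3LYP-D3(BJ)/def2-SVP in the gas phase that comes to 38.6 kcal/mol. For the step itself the calculation yields a barrier in electronic energy above the minimum at the reactant end of the path at ωB97M-V/def2-TZVP//B3LYP-D3(BJ)/def2-SVP in the gas phase that comes to 83.8 kcal/mol. Set against that figure, the blind forecast of 80.0 kcal/mol for the barrier in electronic energy above the minimum at the reactant end of the path at ωB97M-V/def2-TZVP//B3LYP-D3(BJ)/def2-SVP in the gas phase came out 3.8 kcal/mol too low.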